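As drawn, the reaction is `CC[S@@:7](=O)[O:4][CH2:1][CH:5]=[CH2:2]>>CC[S:7](=O)([CH2:2][CH:5]=[CH2:1])=[O:4]`. On S7 of the sulfinate sit an ethyl group, a doubly bonded oxygen and the singly bonded oxygen O4, and S7 is drawn with a defined configuration. O4 carries the allyl chain: the methylene carbon C1, the alkene carbon C5 with its one hydrogen, and the terminal methylene carbon C2. The step drawn here, read from left to right, is a [2,3] rearrangement of an allyl sulfinate to an allyl sulfone. The bond C2-S7 forms and C1-O4 breaks. C2-C5 drops to a single bond, C5-C1 rises to a double bond, and O4-S7 rises to a double bond. In the sulfone, S7 bears two doubly bonded oxygens and the allyl chain through C2, and C1 is the new terminal methylene carbon of the alkene. Both barriers are electronic energies in the gas phase, counted from the reactant at its lowest located minimum, on geometries from B3LYP-D3(BJ)/def2-SVP. The barrier of this step: 34.8 kcal/mol at B3LYP-D3(BJ)/def2-SVP; 35.7 kcal/mol at ωB97M-V/def2-TZVP; the move, +0.9 kcal/mol. The median move among 98 steps of its class computed alike is +0.7 kcal/mol; between -0.7 kcal/mol and +1.6 kcal/mol fall eight of ten moves: this step lies inside that span. In size the class's median move, +0.7 kcal/mol, stays under the allowance, so the allowance matters more; for a next step computed alike expect the barrier at ωB97M-V/def2-TZVP within 1.4 kcal/mol of its barrier at B3LYP-D3(BJ)/def2-SVP plus the class's median: eight of ten or more of the steps counted came within the allowance. Before anything is added, this step's two barriers stand 0.9 kcal/mol apart; adding the median gives 35.5 kcal/mol and leaves 0.2 kcal/mol: within the allowance. This step is itself among the 98 steps counted.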